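`C1CC1[C:3]#[N+:5][O-:4].COC[C:9]#[CH:8]>>COC[c:9]1[c:3](C2CC2)[n:5][o:4][cH:8]1`

`C1CC1[C:3]#[N+:5][O-:4].CO[C:9]#[CH:8]>>CO[c:9]1[c:3](C2CC2)[n:5][o:4][cH:8]1`

The two reactions drawn here belong to one class: read from left to right, each is a 1,3-dipolar cycloaddition of a nitrile oxide to an alkyne.

The single change between the two structures lies on C9 of the alkyne: the methoxymethyl member carries a methoxymethyl group there, the methoxy member a methoxy group. In the methoxymethyl member a methylene carbon stands between C9 and the ether oxygen; in the methoxy member that oxygen is bonded directly to C9. In each case the varied group sits on an atom that gains a bond. The other partner is the same molecule in both reactions, a nitrile oxide whose C3 bears a cyclopropyl ring and is triply bonded to N5, with a formal positive charge on N5 and a formal negative charge on O4. Each alkyne is terminal: C8 carries a hydrogen and is triply bonded to C9. In both reactions two new bonds form, C3-C9 and O4-C8, and no bond breaks as drawn. The C3-N5 and C9-C8 triple bonds of the reactants become bonds of the new ring. Each product is an isoxazole, a ring of five atoms: O4, N5, C3, C9 and C8.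

At 1.0 kcal/mol or less a gap counts as too close to call; the level and the medium stay the same throughout: B3LYP-D3(BJ)/def2-SVP, in the gas phase; one set of geometries, from B3LYP-D3(BJ)/def2-SVP, serves both kinds of energy, and the harmonic frequencies come from there too; a barrier means, for both members, the height above the separated molecules; to get the zero-point-corrected energy, the harmonic vibrations' zero-point energy is added to the electronic energy. In electronic energy one finds a barrier of 9.5 kcal/mol for the methoxymethyl member and of 10.8 kcal/mol for the methoxy member; between the two lies a gap of 1.3 kcal/mol, the methoxymethyl member being the lower. The methoxymethyl member's barrier stands at 10.3 kcal/mol and the methoxy member's at 11.3 kcal/mol in the zero-point-corrected energy: the two lie 1.0 kcal/mol apart, too close to call. Going from electronic energy to the zero-point-corrected energy, the barrier of the methoxymethyl member moves by +0.8 kcal/mol, that of the methoxy member by +0.5 kcal/mol; the methoxy member's barrier less the methoxymethyl member's makes a gap of +1.3 kcal/mol before the change and of +1.0 kcal/mol after, a move of 0.3 kcal/mol. Over 101 counted pairs, made of 82 reactions of this class, the same change of the kind of energy moves a barrier by 0.6 kcal/mol in the median and a pair's gap by 0.2 kcal/mol, sizes without sign; eight of ten gaps move by 0.4 kcal/mol or less; of the 51 pairs whose gap is called in electronic energy, the order is kept in the zero-point-corrected energy by 49, turned round by none and too close to call for 2; this pair is among those counted. For a further pair of this class, the gap in the zero-point-corrected energy is usually found within 0.4 kcal/mol of the gap in electronic energy; a barrier by itself moves by 0.6 kcal/mol in the median, at least twice as far as a gap (0.2 kcal/mol); how true the harmonic treatment is lies outside these numbers. For this pair the gap's move is 0.3 kcal/mol: within the 0.4 kcal/mol of eight in ten; the order of the two is called in electronic energy and too close to call in the zero-point-corrected energy.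

How often such an estimate holds was counted on some computed cases of the class; for further cases it may hold less often.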